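Start with the groups on the reacting atoms, as drawn here: `C[C:7](=O)[O:3]/[CH:4]=[CH:8]\[CH:1]=[N:6]\c1ccccc1F>>C[C:7](=O)[N:6](c1ccccc1F)/[CH:1]=[CH:8]\[CH:4]=[O:3]`. The step drawn here, read from left to right, is a 1,5-shift of an acyl group from oxygen to nitrogen.

What do you have on the left? C7 is the carbonyl carbon of an acetyl group, bonded to its methyl group, its carbonyl oxygen and O3. O3 is bonded in turn to C4, a carbon bearing one hydrogen and double-bonded to C8. On that carbon-carbon double bond, O3 and C1 are drawn on the same side. A single bond joins C8 to C1, and C1 is the carbon of an imine, double-bonded to N6. N6 carries a phenyl ring with fluorine on the ring carbon next to the one bonded to N6.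

And on the right? The acetyl group stands on N6, an amide nitrogen bonded to C7, C1 and the fluorinated ring. C4 is now the carbon of an aldehyde, with O3 as its oxygen.

Which bonds change? N6-C7 forms and O3-C7 breaks. C4-O3 rises to a double bond, and so does C1-C8. N6-C1 drops to a single bond, and so does C8-C4.

Barriers are heights above the reactant at its lowest located minimum; all barriers rest on electronic energies from B3LYP-D3(BJ)/def2-SVP; a solvent model enters by single points alone, on the geometries optimised in the gas phase. The barrier of this step is 13.1 kcal/mol in the gas phase, 12.4 kcal/mol in a conductor-like polarizable continuum model of acetonitrile: a change of -0.7 kcal/mol. Across the 155 steps counted in this class, the shift of the barrier has -1.8 kcal/mol as its median and -2.9 kcal/mol to -0.5 kcal/mol as the span of eight in ten; this step is one of the counted; it lies within that span. For a further step that belongs to this class, the barrier in the gas phase less 1.8 kcal/mol serves as the estimate of the one in the conductor-like model of acetonitrile; the margin on that is 1.3 kcal/mol, the span's greatest distance from the median; such a margin leaves the continuum model's own error aside; the margin of this class is larger than half of its median shift (1.3 kcal/mol against 1.8 kcal/mol): in eight of ten counted steps the barrier shifts the same way, by -2.9 kcal/mol at one end and -0.5 kcal/mol at the other. Carried out on this step, the rule gives 13.1 kcal/mol less 1.8 kcal/mol, that is 11.3 kcal/mol, beside 12.4 kcal/mol computed in the conductor-like model of acetonitrile, and that leaves 1.1 kcal/mol, inside the margin; with nothing taken off the gap would be 0.7 kcal/mol: on this step the rule does worse than leaving the barrier as it is.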